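The forecaster thought of the ring before anything else: a four-membered ring on the left, an open chain on the right. The step as drawn is `CO[C@H:4]1[C:3](=O)[CH:7]=[C:1]1CC(C)C>>CO/[CH:4]=[C:1](\CC(C)C)[CH:7]=[C:3]=O`. As drawn, from left to right, this step is an electrocyclic ring opening of a cyclobutenone to a vinylketene.

Reading the left side atom by atom: C4 carries the methoxy group and one hydrogen, C3 is the ring carbonyl carbon, C7 is the ring carbon with one hydrogen, and C1 carries the isobutyl group. C4 is joined to both C3 and C1, and C7 is joined to both C3 and C1, so all four carbons sit in the one ring. Going to the right side, C3-C4 breaks, C1-C4 rises to a double bond, C3-C7 rises to a double bond and C7-C1 drops to a single bond. One bond breaks and none forms; the other three only change order. C3 keeps its oxygen, with double bonds now on both sides of it. The methoxy group stays on C4 and the isobutyl group stays on C1.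

What should all that cost? The forecaster reasoned that the methoxy group on C4 would feed its lone pairs into the transition state as it rotated outward. That should bring the barrier below that of the unsubstituted cyclobutenone. The isobutyl group on C1 was thought to be a remote spectator. The forecaster judged that the ketene would not lie strongly below the cyclobutenone, so the transition state should not be pushed toward the reactant. The forecaster pictured C3-C4 stretched well past a single bond and still clearly short of separation. The forecaster concluded with one number for the barrier and one for C3-C4 at the transition state, and it pictured that transition state as central.

On to the calculation, and to the shape of the path. The path has a single stage.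

Now the breaking bond. The optimised structures have C3-C4 at 1.57 Å at the reactant end of the path and C3-C4 at 2.08 Å at the transition state. The forecast of 2.10 Å for C3-C4 came out 0.02 Å too long, which counts as a hit.

Next, how the four bonds look at the saddle point; the charges are IAO charges and the bond orders are of Wiberg's kind, in the IAO basis, at B3LYP-D3(BJ)/def2-SVP. At the breaking bond the calculation has a bond order of 0.42 for C3-C4 at the transition state. The other three stand at a bond order of 1.35 for C3-C7, a bond order of 1.27 for C1-C4 and a bond order of 1.39 for C7-C1. Put as a share of the way, C3-C4 has covered 56% of the way to its product bond order. As for where the saddle point lies on the path, the blind forecast that the transition state would be central holds: the transition state is central.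

Then the two ends of the breaking bond, atom by atom. The calculation places 0.35 e on C3 at the reactant end of the path and 0.35 e on C3 at the transition state. Across the bond stand 0.04 e on C4 at the reactant end of the path and -0.02 e on C4 at the transition state.

Energies come last. From here on, energies are given in electronic energy at ωB97M-V/def2-TZVP//B3LYP-D3(BJ)/def2-SVP in the gas phase, unless something else is named, and a barrier is counted from the minimum at the reactant end of the path. The step as a whole comes to a -1.1 kcal/mol reaction energy in electronic energy between the minima at the two ends of the path at ωB97M-V/def2-TZVP//B3LYP-D3(BJ)/def2-SVP in the gas phase.

A check on the medium comes ahead of the height itself. Going from the gas phase to the SMD (solvation model based on density) continuum model of toluene at B3LYP-D3(BJ)/def2-SVP, in electronic energy, moves the barrier, counted from the reactant at its lowest located minimum, by 0.6 kcal/mol, which counts as about the same. Going from the gas phase to the SMD (solvation model based on density) continuum model of acetonitrile at B3LYP-D3(BJ)/def2-SVP, in electronic energy, moves the barrier, counted from the reactant at its lowest located minimum, by 0.8 kcal/mol, which counts as about the same.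

Now the climb itself. Keeping the structures of the saddle point and of the minima on both sides as B3LYP-D3(BJ)/def2-SVP gave them, the barrier in electronic energy above the minimum at the reactant end of the path in the gas phase is 20.9 kcal/mol at B3LYP-D3(BJ)/def2-SVP, 24.8 kcal/mol at M06-2X/6-31G(d), 21.8 kcal/mol at PBE0-D3(BJ)/def2-TZVP, 24.6 kcal/mol at ωB97X-D/6-311+G(d,p) and 24.0 kcal/mol at ωB97M-V/def2-TZVP. The blind forecast of 27.0 kcal/mol for the barrier in electronic energy above the minimum at the reactant end of the path at ωB97M-V/def2-TZVP//B3LYP-D3(BJ)/def2-SVP in the gas phase came out 3.0 kcal/mol too high.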